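The ring of atoms in which the bonds change belongs to the step `[H]/N=[C:6](\C)[C:1](=C)[C:7](C)=[O:3]>>[H]/N=[C:6](\C)[O:3][C:7](C)=[C:1]=C`: at the saddle point it has four atoms, C1, C6, O3 and C7. In this step, as in every member of its class, a carbon-oxygen bond forms, a carbon-carbon bond breaks, a carbon-carbon single bond becomes a double bond and a carbon-oxygen double bond becomes a single bond; the members are steps that start from one molecule, all from two public data sets and recomputed here. Of a structure only the changing bonds, and which of them have an atom in common, decide on membership; 10 non-hydrogen atoms is the largest member's size. The reactant is an open chain with C1 at its centre. C1 carries a methylene end through a double bond and has two single bonds, one to C6 and one to C7. C6 is the carbon of an imine: it bears a methyl group and a double bond to a nitrogen that carries one hydrogen. C7 is the carbon of a ketone: it bears a methyl group and a double bond to O3. In the reactant C6 and O3 share no bond; the chain through C1 and C7 links them by three bonds. In the step the C6-O3 bond forms and the C1-C6 bond breaks. C7-C1 rises to a double bond, and C7-O3 drops to a single bond. The product is again an open chain, now with O3 as the link between C6 and C7, joined to each by a single bond. C6 bears O3 in place of C1, and C1 carries two double bonds, one to C7 and one to the methylene end: these three carbons make up an allene. The two barriers are taken from the minimum at the reactant end of the path; one level serves throughout, B3LYP-D3(BJ)/def2-SVP, for geometries and harmonic frequencies too; free energies are for an ideal gas at 1 atm, 298.15 K; in this class one molecule passes through the saddle point. The Gibbs free energy of activation is the electronic barrier plus the changes in zero-point energy and thermal enthalpy, plus the entropy term, which is minus the temperature times the change in entropy. In electronic energy the barrier is 79.4 kcal/mol, in free energy 76.3 kcal/mol: this step's correction comes to -3.1 kcal/mol. A lone molecule gives up neither its translation nor much of its rotation on the way up, so the entropy term stays small: -0.1 kcal/mol. Among 244 steps of this class the correction runs from -3.2 kcal/mol to -0.4 kcal/mol in four cases of five, with -1.8 kcal/mol as its median; the step told here lies inside that range. For a further step of the class: its electronic barrier less 1.8 kcal/mol, margin 1.4 kcal/mol: enough in at least four of five counted steps. The rule's answer for this step is 77.6 kcal/mol, the calculated barrier 76.3 kcal/mol; they part by 1.3 kcal/mol: inside the margin.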